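In `CCC(=O)C[CH2:6][c:5]1[n:9][o:1][c:7](=O)[o:4]1>>CCC(=O)C[CH2:6][N:9]=[C:5]=[O:4].O=[C:7]=[O:1]`, one bond has to form, C6-N9, and three have to break: C6-C5, N9-O1 and C7-O4. The step drawn here, read from left to right, is a loss of carbon dioxide from a dioxazolone to an isocyanate (the Lossen type). The reactant holds a ring of five atoms, C5, N9, O1, C7 and O4, with a carbonyl oxygen on C7 and the chain through C6 on C5. C6, the methylene end of that chain, leaves C5 and ends up on N9, an atom next to C5 in the ring. C5-O4 rises to a double bond, and O1-C7 rises to a double bond as well. C5, N9 and O4 end up in the isocyanate group, while C7 and O1 leave as part of carbon dioxide.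

The saddle point of this step and the minima on both sides were optimised at B3LYP-D3(BJ)/def2-SVP, and each further level is a single point on those geometries. How high is the barrier at each of these levels? What reaction energy does each give, and how far do the numbers differ from level to level?

Barriers are counted from the reactant at its lowest located minimum; unless something else is named they are given in electronic energy, in the gas phase, at B3LYP-D3(BJ)/def2-SVP. The step at the level of the optimisation comes out with a 39.9 kcal/mol barrier in electronic energy above the reactant at its lowest located minimum at B3LYP-D3(BJ)/def2-SVP in the gas phase. Across the whole step the calculation gives a reaction energy of -38.6 kcal/mol in electronic energy between the separate, relaxed molecules of the two sides at B3LYP-D3(BJ)/def2-SVP in the gas phase.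

The single points start with the level that shares the basis set of the optimisation, which gives a 39.3 kcal/mol barrier in electronic energy above the reactant at its lowest located minimum at B3LYP/def2-SVP//B3LYP-D3(BJ)/def2-SVP in the gas phase. The whole step there comes to a reaction energy of -42.0 kcal/mol in electronic energy between the separate, relaxed molecules of the two sides at B3LYP/def2-SVP//B3LYP-D3(BJ)/def2-SVP in the gas phase. Set against B3LYP-D3(BJ)/def2-SVP, B3LYP/def2-SVP//B3LYP-D3(BJ)/def2-SVP moves the barrier, counted from the reactant at its lowest located minimum, by 0.5 kcal/mol, which counts as about the same, both in electronic energy in the gas phase.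

A change of basis set alone leads to a 38.7 kcal/mol barrier in electronic energy above the reactant at its lowest located minimum at B3LYP/6-31G(d)//B3LYP-D3(BJ)/def2-SVP in the gas phase. The overall balance of the step is then a reaction energy of -37.8 kcal/mol in electronic energy between the separate, relaxed molecules of the two sides at B3LYP/6-31G(d)//B3LYP-D3(BJ)/def2-SVP in the gas phase. Set against B3LYP-D3(BJ)/def2-SVP, B3LYP/6-31G(d)//B3LYP-D3(BJ)/def2-SVP lowers the barrier, counted from the reactant at its lowest located minimum, by 1.2 kcal/mol, both in electronic energy in the gas phase.

A change of functional on that basis set brings a 50.0 kcal/mol barrier in electronic energy above the reactant at its lowest located minimum at M06-2X/6-31G(d)//B3LYP-D3(BJ)/def2-SVP in the gas phase. For the two ends of the step the calculation has a reaction energy of -30.0 kcal/mol in electronic energy between the separate, relaxed molecules of the two sides at M06-2X/6-31G(d)//B3LYP-D3(BJ)/def2-SVP in the gas phase. Set against B3LYP-D3(BJ)/def2-SVP, M06-2X/6-31G(d)//B3LYP-D3(BJ)/def2-SVP raises the barrier, counted from the reactant at its lowest located minimum, by 10.1 kcal/mol, both in electronic energy in the gas phase.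

The remaining single point has a basis set of its own and gives a 41.2 kcal/mol barrier in electronic energy above the reactant at its lowest located minimum at ωB97X-D/6-311+G(d,p)//B3LYP-D3(BJ)/def2-SVP in the gas phase. Its balance for the whole step is a reaction energy of -41.6 kcal/mol in electronic energy between the separate, relaxed molecules of the two sides at ωB97X-D/6-311+G(d,p)//B3LYP-D3(BJ)/def2-SVP in the gas phase. Set against B3LYP-D3(BJ)/def2-SVP, ωB97X-D/6-311+G(d,p)//B3LYP-D3(BJ)/def2-SVP raises the barrier, counted from the reactant at its lowest located minimum, by 1.4 kcal/mol, both in electronic energy in the gas phase.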